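A: Take `CC(C)(C)c1cc[c:6]([N+:5]#[C-:3])cc1>>CC(C)(C)c1cc[c:6]([C:3]#[N:5])cc1`. The forecaster's first thought was that C6 would shift from N5 to C3, with the aryl carbon bridging both atoms on the way.

B: Read me the drawing first. What is bonded to what?

A: On the left, ring carbon C6 carries N5, and N5 is joined to the terminal carbon C3 by a triple bond. N5 bears a formal plus charge and C3 a formal minus charge. A tert-butyl group stands on the ring carbon opposite C6. On the right, C6 carries C3, and N5 is the far end of the triple bond. C6-C3 forms and C6-N5 breaks.

A: As drawn, from left to right, this step is a rearrangement of an isocyanide to a nitrile.

B: How did the forecaster get from there to a barrier?

A: It reasoned that an aryl group should migrate more readily than an alkyl group. The forecaster argued that the ring's pi system could interact with the isocyanide unit in the bridged geometry. The remote tert-butyl group should lower the barrier only slightly. The forecaster expected a barrier somewhat below that of an alkyl isocyanide.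

B: And the geometry of the bridge?

A: The forecaster pictured C6 roughly equidistant from N5 and C3. The forming bond should be long. The breaking bond should be stretched well beyond a normal single bond.

B: Where along the path was that structure expected to lie?

A: The forecaster argued that a strongly exothermic step should have its transition state on the reactant side. It thought that a bridged structure should be roughly symmetric in its bonding. It judged the transition state to be early rather than central.

B: Now the calculation. How high is the climb?

A: Energies are given in electronic energy at ωB97M-V/def2-TZVP//B3LYP-D3(BJ)/def2-SVP in the gas phase, unless something else is named, and a barrier is counted from the reactant at its lowest located minimum. The step as a whole comes with a reaction energy in electronic energy between the separate, relaxed molecules of the two sides at ωB97M-V/def2-TZVP//B3LYP-D3(BJ)/def2-SVP in the gas phase that comes to -20.0 kcal/mol. The reactant faces a barrier in electronic energy above the reactant at its lowest located minimum at ωB97M-V/def2-TZVP//B3LYP-D3(BJ)/def2-SVP in the gas phase that comes to 37.1 kcal/mol. The blind forecast of 37.0 kcal/mol for the barrier in electronic energy above the reactant at its lowest located minimum at ωB97M-V/def2-TZVP//B3LYP-D3(BJ)/def2-SVP in the gas phase was 0.1 kcal/mol too low, which counts as a hit.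

B: Is there anything to stop at on the way up?

A: The path has a single stage.

B: Then describe the structure at the top, beginning with the bond being made.

A: The optimised transition state has a single imaginary frequency of 393i cm-1. For the forming bond, the calculation has C6-C3 at 1.43 Å at the product end of the path and C6-C3 at 1.63 Å at the transition state. The forecast of 1.85 Å for C6-C3 was 0.22 Å too long.

B: And the bond being lost?

A: The optimised structures carry C6-N5 at 1.38 Å at the reactant end of the path and C6-N5 at 1.79 Å at the transition state. The forecast of 1.75 Å for C6-N5 was 0.04 Å too short, which counts as a hit.

B: Which motion does the imaginary frequency describe?

A: C6-N5 makes up 83% of the stretching of the two forming and breaking bonds in the imaginary mode, and C6-C3 makes up 17% of the stretching of the two forming and breaking bonds in the imaginary mode.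

B: Now the bonding itself.

A: The bond orders are of Wiberg's kind, in the IAO basis and the charges are IAO charges, at B3LYP-D3(BJ)/def2-SVP. The calculation finds C6-C3 with a bond order of 0.70 at the transition state and C6-N5 with a bond order of 0.44. C6-C3 has covered 63% of the way to its product bond order, and C6-N5 has covered 60% of the way to its product bond order. The two forming and breaking bonds have made 62% of their change in bond order on average.

B: Where does that put the transition state?

A: The blind forecast that the transition state would be early does not hold: the transition state is late.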